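`O=C[C@@H:9]1[CH2:3][C:7](C(F)(F)F)=[N:6]1`

Which quantity goes along with the barrier when one ring opening is studied with five different groups on C9?

Start with the formyl member and the fluoro member. The formyl member reacts as `O=C[C@@H:9]1[CH2:3][C:7](C(F)(F)F)=[N:6]1>>O=C/[CH:9]=[N:6]\[C:7](C(F)(F)F)=[CH2:3]`, and the fluoro member as `FC(F)(F)[C:7]1=[N:6][C@H:9](F)[CH2:3]1>>FC(F)(F)[C:7](=[CH2:3])/[N:6]=[CH:9]\F`. Each reactant is a four-membered ring of three carbons and one nitrogen. In each, C7 bears the trifluoromethyl group and is double-bonded to N6, N6 is bonded to C9, and C3 is the methylene carbon that links C9 with C7. C9 also carries one hydrogen and the varied group.

One bond breaks, C3-C9, and the ring becomes an open chain that runs from C3 through C7 and N6 to C9. In the drawn product C3-C7 rises to a double bond, N6-C9 rises to a double bond, and C7-N6 drops to a single bond. The same change is drawn for the other three members: the methoxy member `CO[C@@H]1CC(C(F)(F)F)=N1`, the cyano member `N#C[C@H]1CC(C(F)(F)F)=N1` and the ethyl member `CC[C@H]1CC(C(F)(F)F)=N1`.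

The group on C9 is the one thing that differs, and C9 is an atom of the breaking bond and of the new double bond to N6. The varied group stands directly on a reacting atom in all five. As drawn, the members fall into three groups. In the fluoro and methoxy members, C9 is bonded to an atom other than carbon: fluorine in one, oxygen in the other. In the formyl and cyano members, C9 is bonded to a carbon that has a multiple bond to oxygen or to nitrogen. In the ethyl member, C9 is bonded to a carbon with single bonds alone.

How high are the barriers, and do they sort by these three groups? The level is ωB97M-V/def2-TZVP//B3LYP-D3(BJ)/def2-SVP in the gas phase and the energies are given in electronic energy, unless something else is named; a barrier is counted from the reactant at its lowest located minimum. In the calculation, in rising order of the barrier in electronic energy above the reactant at its lowest located minimum at ωB97M-V/def2-TZVP//B3LYP-D3(BJ)/def2-SVP in the gas phase: the formyl member, 31.1 kcal/mol; the methoxy member, 38.4 kcal/mol; the cyano member, 40.2 kcal/mol, and the ethyl member, 41.0 kcal/mol, about the same; the fluoro member, 44.6 kcal/mol. The members cover a range of 13.5 kcal/mol between the lowest and the highest value of the barrier in electronic energy above the reactant at its lowest located minimum at ωB97M-V/def2-TZVP//B3LYP-D3(BJ)/def2-SVP in the gas phase in the series.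

What does the saddle point of the ring opening look like? By bond order is meant the Wiberg bond order in the IAO basis, by charge the IAO charge, at B3LYP-D3(BJ)/def2-SVP. The transition state is central in all five members. How far apart are C3 and C9 at that point? The optimised structures have a C3-C9 distance of 2.12 Å at the transition state of the fluoro member, a C3-C9 distance of 2.15 Å at the transition state of the methoxy member and a C3-C9 distance of 2.11 Å at the transition state of the formyl member. The other two structures have a C3-C9 distance of 2.14 Å at the transition state of the cyano member and a C3-C9 distance of 2.15 Å at the transition state of the ethyl member.

Now the reaction energies. Computed for the separate molecules, in rising order of the reaction energy in electronic energy between the separate, relaxed molecules of the two sides at ωB97M-V/def2-TZVP//B3LYP-D3(BJ)/def2-SVP in the gas phase: the methoxy member, -8.5 kcal/mol, and the fluoro member, -8.0 kcal/mol, about the same; the ethyl member, -3.1 kcal/mol; the cyano member, -1.9 kcal/mol, and the formyl member, -1.0 kcal/mol, about the same.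

Does the reaction energy go along with the barrier here?

Among the five members, in five of the seven pairs that differ in both, the lower barrier in electronic energy above the reactant at its lowest located minimum at ωB97M-V/def2-TZVP//B3LYP-D3(BJ)/def2-SVP in the gas phase goes with the higher reaction energy between the separate, relaxed molecules of the two sides, in the other two with the lower: the two do not go one way together; in two further pairs the barrier differs though the reaction energy does not.

The next quantity is the charge on C3, the methylene carbon of the ring. In rising order of the charge on C3 at the transition state: the methoxy member, -0.43 e; the ethyl member, -0.35 e, and the fluoro member, -0.35 e, about the same; the cyano member, -0.29 e, and the formyl member, -0.29 e, about the same.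

Does the charge on C3 go along with the barrier here?

Among the five members, in four of the seven pairs that differ in both, the lower barrier in electronic energy above the reactant at its lowest located minimum at ωB97M-V/def2-TZVP//B3LYP-D3(BJ)/def2-SVP in the gas phase goes with the less negative charge on C3 at the transition state, in the other three with the more negative: the two do not go one way together; in two further pairs the barrier differs though that charge does not.

The other carbon of the breaking bond is C9, the atom that bears the varied group. In rising order of the charge on C9 at the transition state: the cyano member, 0.01 e, and the formyl member, 0.02 e, about the same; the ethyl member, 0.08 e; the methoxy member, 0.26 e; the fluoro member, 0.33 e.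

Does the charge on C9 go along with the barrier here?

Among the five members, in six of the eight pairs that differ in both, the lower barrier in electronic energy above the reactant at its lowest located minimum at ωB97M-V/def2-TZVP//B3LYP-D3(BJ)/def2-SVP in the gas phase goes with the less positive charge on C9 at the transition state, in the other two with the more positive; in one further pair the barrier differs though that charge does not.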